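At the reactant end of the path stand two separate molecules, `C/[N+:4]([O-:9])=[CH:2]/C#N` and `[CH2:6]=[S:7]`, and the step to follow is `C/[N+:4]([O-:9])=[CH:2]/C#N.[CH2:6]=[S:7]>>C[N:4]1[O:9][CH2:6][S:7][C@H:2]1C#N`.

The step drawn here, read from left to right, is a 1,3-dipolar cycloaddition of a nitrone to a thiocarbonyl group.

Read the left molecule atom by atom. N4 carries a methyl group and a formal positive charge, and it is joined to O9, which holds the formal negative charge. N4 is also double-bonded to C2, and C2 carries the cyano group and one hydrogen. In the right molecule, C6 is a methylene end, double-bonded to S7.

The drawing says which atoms meet: C2 meets S7, and O9 meets C6. Two bonds form, C2-S7 and O9-C6. C2-N4 drops to a single bond, and S7-C6 drops to a single bond. The product as drawn, `C[N:4]1[O:9][CH2:6][S:7][C@H:2]1C#N`, holds a ring of five atoms that runs N4, O9, C6, S7, C2 and back to N4. In that ring N4 and O9 carry no formal charge, the methyl group stands on N4, and the cyano group stands on C2.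

In what comes next, barriers are counted from the complex of the two partners; unless something else is named they are given in electronic energy, in the gas phase, at B3LYP-D3(BJ)/def2-SVP. Likewise, bond orders are Wiberg bond orders in the IAO basis.

Take the pairs C2 and S7, O9 and C6. How far apart do they stand at a point on the climb, and what is the energy there?

At 26% of the stretch of the path in which the bonds change the electronic energy at B3LYP-D3(BJ)/def2-SVP in the gas phase is 2.3 kcal/mol above the complex of the two partners, with C2-S7 at 2.68 Å (bond order 0.17), O9-C6 at 2.18 Å (0.26).

Where does the transition state lie?

The transition state lies at 40% of the stretch of the path in which the bonds change.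

How high is that saddle point? The calculation gives a 2.9 kcal/mol barrier in electronic energy above the complex of the two partners at B3LYP-D3(BJ)/def2-SVP in the gas phase. Beside it stands a 4.5 kcal/mol barrier in electronic energy above the complex of the two partners at ωB97M-V/def2-TZVP//B3LYP-D3(BJ)/def2-SVP in the gas phase.

How far have the two forming bonds come at the transition state?

The two forming bonds have made 32% of their change in bond order at the transition state, on average: by that measure (under 40% early, over 60% late) it is early; where it lies on the way, in per cent of the stretch, is another measure. Along the path the bonds change in one stage.

Beyond the transition state, what do the lengths and bond orders of C2-S7 and O9-C6 look like?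

At 50% of the stretch of the path in which the bonds change the electronic energy at B3LYP-D3(BJ)/def2-SVP in the gas phase is 2.3 kcal/mol above the complex of the two partners, with C2-S7 at 2.48 Å (bond order 0.37), O9-C6 at 1.87 Å (0.53).

At 50% of that stretch the path is not yet at its end: the energy there lies 20.3 kcal/mol above the minimum at the product end of the path. For the step as drawn, the calculation finds a reaction energy in electronic energy between the minima at the two ends of the path at B3LYP-D3(BJ)/def2-SVP in the gas phase that comes to -18.0 kcal/mol.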